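Both reactions start from the same partner, `[CH2-]/[N+](C)=C/C#N`, and in both it meets an alkyne with one hydrogen on its triple bond. The labelled equations, `C/[N+:7]([CH2-:6])=[CH:2]\C#N.FC(F)(F)[C:1]#[CH:5]>>C[N:7]1[CH2:6][C:1](C(F)(F)F)=[CH:5][C@H:2]1C#N` for the trifluoromethyl member and `C/[N+:7]([CH2-:6])=[CH:2]\C#N.Br[C:1]#[CH:5]>>C[N:7]1[CH2:6][C:1](Br)=[CH:5][C@@H:2]1C#N` for the bromo member, use the same numbering of the reacting atoms. In each, two new bonds form in the same step: C2-C5 and C6-C1. The product of each reaction is a five-membered ring that keeps the cyano group.

Only the group on C1 is changed, and the alkyne is `[CH:5]#[C:1]C(F)(F)F` in one member and `[CH:5]#[C:1]Br` in the other. That group stands directly on an atom that gains a bond. C5, the other alkyne carbon, bears hydrogen, stands next to C1 and gains a bond of its own. What does the exchange do to the barrier? Does the distance at C1 respond, or the distance at C5, one atom away? What happens to the charges on these two carbons?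

For the energies, barriers are counted from the separated molecules; unless something else is named they are given in electronic energy, in the gas phase, at ωB97M-V/def2-TZVP//B3LYP-D3(BJ)/def2-SVP. On this computed surface, from the trifluoromethyl member to the bromo member the barrier in electronic energy above the separated molecules at ωB97M-V/def2-TZVP//B3LYP-D3(BJ)/def2-SVP in the gas phase goes up by 4.9 kcal/mol, from -3.3 kcal/mol to 1.6 kcal/mol. For comparison, the barrier in electronic energy above the separated molecules at B3LYP-D3(BJ)/def2-SVP in the gas phase for the bromo member, -1.0 kcal/mol, is higher than that for the trifluoromethyl member, -5.8 kcal/mol.

Now the two transition states, taken bond by bond. By bond order is meant the Wiberg bond order in the IAO basis, by charge the IAO charge, at B3LYP-D3(BJ)/def2-SVP. At the carbon that carries the changed group, C6-C1 at the transition state of the bromo member, 2.43 Å, is shorter than that bond at the transition state of the trifluoromethyl member, 2.47 Å. At its neighbour, C2-C5 at the transition state of the bromo member, 2.57 Å, is longer than that bond at the transition state of the trifluoromethyl member, 2.53 Å. Within the trifluoromethyl member, C6-C1 at the transition state of the trifluoromethyl member, 2.47 Å, is shorter than C2-C5, 2.53 Å, and at the transition state of the trifluoromethyl member, C2-C5 and C6-C1 are about equally far along. Within the bromo member, C6-C1 at the transition state of the bromo member, 2.43 Å, is shorter than C2-C5, 2.57 Å, and at the transition state of the bromo member, C6-C1 and C2-C5 are about equally far along. Where on the path do these saddle points stand? In the calculation, the transition state is early in both members. At the end of the step, the reaction energy in electronic energy between the separate, relaxed molecules of the two sides at ωB97M-V/def2-TZVP//B3LYP-D3(BJ)/def2-SVP in the gas phase for the trifluoromethyl member, -83.9 kcal/mol, and that for the bromo member, -83.6 kcal/mol, are about the same.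

The charges come next. On the two reacting carbons of the partner that stays unchanged, the two members are about the same in the charge on C2 and the charge on C6, all at the transition state. On C1, which bears the group, the charge on C1 at the transition state of the trifluoromethyl member, -0.14 e, is more positive than that at the transition state of the bromo member, -0.21 e. One atom away, the charge on C5 at the transition state of the bromo member, -0.23 e, is more negative than that at the transition state of the trifluoromethyl member, -0.17 e. Does the charge on C5 go along with the barrier here?

In this pair the lower barrier in electronic energy above the separated molecules at ωB97M-V/def2-TZVP//B3LYP-D3(BJ)/def2-SVP in the gas phase goes with the less negative charge on C5 at the transition state.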